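What happens, bond by bond, when an aryl azide meets an alkene that carries two cyano groups?

Let us start from the drawing and go slowly, one molecule at a time. Take the azide `O=[N+]([O-])c1ccc([N:8]=[N+:3]=[N-:1])cc1` first. Its three nitrogens run in a chain: N8, N3, N1. N8 carries a benzene ring, and that ring has a nitro group para to N8. N3 stands in the middle with a formal positive charge, and N1, at the open end, has a formal negative charge with nothing else attached. Now the alkene `N#C[C:4](C#N)=[CH2:6]`. C4 bears both cyano groups, C6 is a methylene end, and a double bond joins the two.

The product `N#C[C:4]1(C#N)[N:1]=[N:3][N:8](c2ccc([N+](=O)[O-])cc2)[CH2:6]1` holds a five-membered ring of three nitrogens and two carbons. The chain N8, N3, N1 stays whole and becomes part of that ring. Read the labels across the arrow. N8 is now joined to C6 and N1 is now joined to C4, so two bonds form, N8-C6 and N1-C4. C6-C4 drops to a single bond, and so does N8-N3. The cyano groups stay on C4 and the benzene ring stays on N8. Keep these labels in hand; the whole answer runs on them.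

The step drawn here, read from left to right, is a 1,3-dipolar cycloaddition of an azide to an alkene.

Now we walk along the path from the reactant end, and we begin by fixing the conventions. The setting, unless another is named: electronic energy, B3LYP-D3(BJ)/def2-SVP, the gas phase, with a barrier measured from the complex of the two partners. Bond orders are Wiberg bond orders in the IAO basis and charges are IAO charges. Along the path the bonds change in one stage.

Where does the transition state lie? 47% of the stretch of the path in which the bonds change lies before the transition state. And how far have the bond changes come there? Judged by how far the bond changes have come at the transition state, 37% on average (under 40% early, over 60% late), the transition state is early; the per cent of the stretch says where it lies on the way, which is another measure.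

How high is that transition state? The climb comes out as a barrier of 18.2 kcal/mol above the complex of the two partners, in electronic energy at B3LYP-D3(BJ)/def2-SVP in the gas phase. Beside it stands a barrier of 21.6 kcal/mol above the complex of the two partners, in electronic energy at ωB97M-V/def2-TZVP//B3LYP-D3(BJ)/def2-SVP in the gas phase.

Put your finger on N8-C6 and N1-C4 on the drawing and read along. 51% of the way along the stretch of the path in which the bonds change, the electronic energy at B3LYP-D3(BJ)/def2-SVP in the gas phase lies 18.0 kcal/mol above the complex of the two partners; N8-C6 measures 1.89 Å (bond order 0.51), N1-C4 measures 2.33 Å (0.28).

Stay on N8-C6 and N1-C4 for the next point. 99% of the way along that stretch, the energy lies at -5.6 kcal/mol; N8-C6 measures 1.49 Å (bond order 0.94), N1-C4 measures 1.67 Å (0.82).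

The path goes on beyond the point at 99% of that stretch: the energy there is still 4.5 kcal/mol above the minimum at the product end of the path. The calculation gives a reaction energy of -10.1 kcal/mol between the minima at the two ends of the path, in electronic energy at B3LYP-D3(BJ)/def2-SVP in the gas phase.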